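Note to self on fluoroketene meeting an aldehyde. On the ketene side, `O=[C:7]=[CH:5]F`, C7 is the central carbon, double-bonded to the unlabelled oxygen and to C5, and C5 carries the fluorine and one hydrogen. On the aldehyde side, `C1CC1[CH:9]=[O:2]`, C9 is the carbonyl carbon with one hydrogen and the cyclopropyl ring on it, and O2 is its oxygen. So the fluorine stands directly on one reacting carbon and the three-membered ring directly on another, while C7 and O2 bear neither group.

The product as drawn is `O=[C:7]1[C@H:5](F)[C@H:9](C2CC2)[O:2]1`. Its ring has four members, three carbons and one oxygen, which makes it a beta-lactone. Now walk round that ring to see which end met which. O2 is bonded to C7, the carbon that still carries the unlabelled carbonyl oxygen, and C9 is bonded to C5, the carbon with the fluorine. So the aldehyde oxygen ends up on the central ketene carbon, and the aldehyde carbon ends up on the fluorinated ketene carbon. The unlabelled carbonyl of the ketene comes through as drawn, so C7 is the lactone carbonyl carbon, bonded to the carbonyl oxygen, to O2 and to C5. No hydrogen moves: C5 and C9 each carry one hydrogen on both sides of the arrow. None of the bonds of the cyclopropyl ring changes. C5 and C9 are both stereocentres in the drawn product, and neither one is a stereocentre in the reactants.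

No structure was relaxed in a solvent: each number there rests on single points at the gas-phase geometries and is set against the gas phase; energies are electronic, at B3LYP-D3(BJ)/def2-SVP, the barrier counted from the complex of the two partners; 0.5 kcal/mol or less counts as about the same. In the calculation this step carries a barrier of 18.9 kcal/mol in the gas phase. In the conductor-like model acetonitrile lowers the barrier by 2.9 kcal/mol and toluene lowers it by 1.5 kcal/mol. In SMD acetonitrile lowers the barrier by 3.4 kcal/mol and toluene lowers it by 1.7 kcal/mol. For each solvent the two continuum models, the conductor-like one and SMD, give barriers within 0.5 kcal/mol of each other. In the drawn product the fluorine on C5 and the cyclopropyl ring on C9 stand on neighbouring ring carbons. Charges are IAO charges. The labelled atoms are, as drawn, the two ketene carbons C5 and C7 and the aldehyde carbon C9 with its oxygen O2; at them C5-C9 and C7-O2 form, and C5-C7 and C9-O2 each drop to a single bond. The labelled atoms bear 0.15 e less charge, whatever its sign, at the transition state than at the reactant end of the path. Of every 100 steps computed alike whose labelled atoms bear over 0.10 e less charge, signs aside, at the transition state, acetonitrile in the conductor-like model lowers the barrier in 31, leaves it about the same in 36 and raises it in 33: this step is one of the 31 with the lower barrier; in SMD acetonitrile lowers this step's barrier.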